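`[CH:7]#[N+:2][NH-:6].CN(c1ccccc1)[C:1]#[N:5]`

The ring of atoms in which the bonds change at the saddle point holds five atoms: C7, N2 and N6 of one molecule, C1 and N5 of the other, in the reaction `[CH:7]#[N+:2][NH-:6].CN(c1ccccc1)[C:1]#[N:5]>>CN(c1ccccc1)[c:1]1[nH:6][n:2][cH:7][n:5]1`.

As drawn, from left to right, this step is a 1,3-dipolar cycloaddition of a nitrile imine to a nitrile.

What does the nitrile imine bring? The molecule `[CH:7]#[N+:2][NH-:6]` is a chain of three heavy atoms. C7 stands at one end and carries one hydrogen. A triple bond joins it to N2, the central atom, which has a formal positive charge. N6 stands at the other end, joined to N2 by a single bond, and it carries one hydrogen and a formal negative charge.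

What does the nitrile bring? In `CN([C:1]#[N:5])c1ccccc1`, C1 and N5 share a triple bond. N5 is the bare end of that group and carries no substituent. C1 is bonded to an amine nitrogen that lies outside the ring of reacting atoms, and this nitrogen carries a methyl group and a phenyl group.

Which bonds form? Two do. C7-N5 forms between the carbon end of the nitrile imine and the nitrogen end of the nitrile. N6-C1 forms between the nitrogen end of the nitrile imine and the carbon of the nitrile.

Which bonds break? As drawn, none does: every bond between heavy atoms in the two molecules stands in the product as well. C7-N2 and N5-C1 are drawn as triple bonds in the reactants and appear as ring bonds in the product. No hydrogen moves from one molecule to the other.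

What comes out? The product `CN(c1ccccc1)[c:1]1[n:5][cH:7][n:2][nH:6]1` has a five-membered ring of three nitrogens and two carbons, running from C1 to N6, on to N2 and C7, then to N5 and back to C1. It is drawn with no formal charges.

What do the reacting atoms bear? C7 and N6 each keep their hydrogen. C1 keeps the amine nitrogen with its methyl and phenyl groups, and it is the one reacting atom that bears a group other than hydrogen. N2 and N5 carry no substituent on either side of the reaction.

How far a bond has come means the share that it has made of its change in Wiberg bond order between the path's two ends; energies are electronic, at B3LYP-D3(BJ)/def2-SVP, in the gas phase, counted from the complex of the two partners. The barrier comes to 14.9 kcal/mol, the reaction energy to -77.0 kcal/mol. The saddle point has C7-N5 at 2.03 Å (bond order 0.33) and N6-C1 at 2.46 Å (bond order 0.15). There the two forming bonds have come 18% of their way on the mean; in its class, 63 steps computed alike, the median is 17% and eight of ten lie between 16% and 18%: this step lies at the upper edge of that span, within a point of its end. Halved at the median of their reaction energies, -79.2 kcal/mol, these steps show a median of 17% at the saddle points of the more downhill half and of 17% in the other half: within a point of each other: in this class the two halves do not part; this step is of the less downhill half. From class to class: of the 167 classes computed alike, the third whose median reaction energies are the most downhill (-107.9 kcal/mol to -35.0 kcal/mol) has its classes' saddle points at a median of 26%, the middle third 39%, the third at the uphill end (-7.8 kcal/mol to +38.4 kcal/mol) 51%; this step's class, at -79.2 kcal/mol, is of the first third; for related steps textbooks know this direction, the more downhill the earlier the saddle point, as the Hammond postulate. Eight of ten or more of the steps of this step's class keep within one point of its median; allow for as much on a next step of the class.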